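`c1ccc(O[C:2](/[CH:1]=[CH:8]\[CH:9]=[CH2:5])=[CH2:4])cc1>>c1ccc(O[C:2]2=[CH:1][CH:8]=[CH:9][CH2:5][CH2:4]2)cc1`

`C[Si](C)(C)C[C:2](/[CH:1]=[CH:8]\[CH:9]=[CH2:5])=[CH2:4]>>C[Si](C)(C)C[C:2]1=[CH:1][CH:8]=[CH:9][CH2:5][CH2:4]1`

The two reactions shown share their class: either one, taken from left to right as drawn, is a 6 pi electrocyclic ring closure.

Same in both: a chain of six carbons, running C4, C2, C1, C8, C9, C5, with three double bonds on the left-hand side, at C2-C4, C8-C1 and C5-C9. C4 and C5, the two methylene ends of the chain, are the atoms that get joined. On the right-hand side of each reaction stands a six-membered ring with two double bonds. The bond changes are the same for the phenoxy member and the (trimethylsilyl)methyl member. C5-C4 forms. C9-C8 rises to a double bond, and C1-C2 rises to a double bond. C5-C9 drops to a single bond, C8-C1 drops to a single bond, and C2-C4 drops to a single bond. All the atoms of the chain stay bonded to their neighbours. The one changed group sits on C2. In the phenoxy member it is joined to C2 through its oxygen. In the (trimethylsilyl)methyl member it is joined to C2 through its methylene carbon, with the silicon one atom on. On the right-hand side the group is still on C2, now a ring atom bonded to C4 and double-bonded to C1, so on both sides it stands directly on an atom whose bonds change.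

Lower means further towards the negative; at 1.0 kcal/mol or less apart, two reaction energies are too close to call; neither the kind of energy nor the level changes: each number is an electronic reaction energy at B3LYP-D3(BJ)/def2-SVP; either member's reaction energy is a difference between the reactant and the product, each at its lowest located minimum: right-hand side less left-hand side; the same structures, those optimised in the gas phase, are used in both media.

The phenoxy member has a reaction energy of -19.0 kcal/mol in the gas phase, the (trimethylsilyl)methyl member one of -22.1 kcal/mol: a difference of 3.1 kcal/mol, and the (trimethylsilyl)methyl member lies lower.

In a conductor-like polarizable continuum model of toluene the reaction energy of the phenoxy member is -18.9 kcal/mol and that of the (trimethylsilyl)methyl member -21.8 kcal/mol: the (trimethylsilyl)methyl member is lower in reaction energy by 2.9 kcal/mol.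

The difference, the (trimethylsilyl)methyl member's reaction energy less the phenoxy member's, is itself a reaction energy: that of a formal exchange, the (trimethylsilyl)methyl member's reaction run forwards and the phenoxy member's run backwards.

As the medium changes, the phenoxy member's reaction energy shifts by +0.1 kcal/mol, the (trimethylsilyl)methyl member's by +0.3 kcal/mol; the difference between the two changes by 0.2 kcal/mol, from -3.1 kcal/mol to -2.9 kcal/mol.

In this class, where 108 pairs of 88 reactions are counted, one reaction energy shifts by 0.2 kcal/mol and a pair's difference by 0.1 kcal/mol (median sizes); in eight pairs out of ten the difference changes by 0.3 kcal/mol at most; of 81 pairs with a lower member in the gas phase, that member is still the lower in the conductor-like model of toluene in 77, the other one in none, and the call is too close in 4; that count includes this pair.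

If a further pair from the class is to be judged, the difference in the conductor-like model of toluene can be put equal to the one in the gas phase, a rule that is off by 0.3 kcal/mol or less eight times out of ten; the ranking is kept in 77 of 81 ranked pairs; single reaction energies are shifted at least twice as much, 0.2 kcal/mol against 0.1 kcal/mol in the median; whether the continuum model is right in itself, these counts do not say.

Held against that rule, this pair's difference changes by 0.2 kcal/mol, within the rule's 0.3 kcal/mol; and the (trimethylsilyl)methyl member keeps the lower reaction energy from the gas phase to the conductor-like model of toluene.

How often such an estimate holds was counted on some computed cases of the class; for further cases it may hold less often.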